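Two bonds have to be made in `COC[N:8]=[N+:5]=[N-:2].C/[CH:4]=[CH:3]/OC(F)(F)F>>COC[N:8]1[N:5]=[N:2][C@H:3](OC(F)(F)F)[C@H:4]1C`: N8-C4 and N2-C3. No bond is drawn as breaking outright, yet the drawing asks for changes beyond those two: N8-N5 drops to a single bond, C4-C3 drops to a single bond, and N5-N2 is drawn double on both sides. Check the atoms. In the azide `COC[N:8]=[N+:5]=[N-:2]`, N8 carries the methoxymethyl group, N5 is the middle atom with the formal positive charge, and N2 is the terminal atom with the formal negative charge. In the alkene `C/[CH:4]=[CH:3]/OC(F)(F)F`, C3 carries the trifluoromethoxy group and C4 the methyl group. Join N8 to C4 and N2 to C3, and N8, N5, N2, C3 and C4 make up the five-membered ring of `COCN1N=N[C@H](OC(F)(F)F)[C@H]1C`. The step drawn here, read from left to right, is a 1,3-dipolar cycloaddition of an azide to an alkene.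

That much can be read off the structures. Everything else has to come from the calculation, and its terms come with it. Unless something else is named, barriers are counted from the complex of the two partners and given in electronic energy, in the gas phase, at B3LYP-D3(BJ)/def2-SVP. The bond orders are of Wiberg's kind, in the IAO basis and the charges are IAO charges.

The drawing is silent on the way between its two sides, so each claim gets a question. What separates N8 from C4 and N2 from C3 on the way up? 26% of the way along the stretch of the path in which the bonds change, the electronic energy at B3LYP-D3(BJ)/def2-SVP in the gas phase lies 18.7 kcal/mol above the complex of the two partners; N8-C4 measures 2.29 Å (bond order 0.16), N2-C3 measures 2.34 Å (0.17).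

Next comes the height, which a sceptic takes from one method alone only with reluctance. How high is the barrier? The computed answer is a barrier of 21.5 kcal/mol above the complex of the two partners, in electronic energy at B3LYP-D3(BJ)/def2-SVP in the gas phase. Beside it stands a barrier of 26.9 kcal/mol above the complex of the two partners, in electronic energy at ωB97M-V/def2-TZVP//B3LYP-D3(BJ)/def2-SVP in the gas phase.

A height still leaves the position open. Where does the transition state lie? The transition state is reached at 44% of the stretch of the path in which the bonds change. But is a place on the path the same thing as progress in the bonds? Judged by how far the bond changes have come at the transition state, 35% on average (under 40% early, over 60% late), the transition state is early; the per cent of the stretch says where it lies on the way, which is another measure.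

The two new bonds need their own scrutiny. Do N8-C4 and N2-C3 change together or one after the other? Along the path N2-C3 and N8-C4 change together. The path runs in one stage. A broad statement invites a demand for figures. By what point has each bond made its change? N8-C4 has made half of its change by 56% of the stretch of the path in which the bonds change, and N2-C3 has made half of its change by 54% of that stretch. And at the transition state, does either bond stand ahead of the other? N2-C3 and N8-C4 are about equally far along at the transition state.

Past the summit, the same two distances are the thing to check. What do N8-C4 and N2-C3 measure further along? 77% of the way along the stretch of the path in which the bonds change, the electronic energy at B3LYP-D3(BJ)/def2-SVP in the gas phase lies 6.6 kcal/mol above the complex of the two partners; N8-C4 measures 1.82 Å (bond order 0.72), N2-C3 measures 1.76 Å (0.78).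

Careful here: at 77% of that stretch the path is not yet at its end: the energy there lies 28.1 kcal/mol above the minimum at the product end of the path. The calculation gives a reaction energy of -21.5 kcal/mol between the minima at the two ends of the path, in electronic energy at B3LYP-D3(BJ)/def2-SVP in the gas phase.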